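Here is the step, in which an aldehyde meets a ruthenium hydride: `COc1cc([CH:5]=[O:1])c(OCc2cc(Br)cn3ccnc23)cn1.[RuH:6]<-1<-2<-3<-4<-56(<-[cH]7[cH]1[cH]2[cH]5[cH]4[cH]73)<-[NH2:3]CC[N]6S(=O)(c1ccc(C)cc1)=O>>COc1cc([CH2:5][OH:1])c(OCc2cc(Br)cn3ccnc23)cn1.[Ru:6]<-1<-2<-3<-4<-56(<-[cH]7[cH]5[cH]1[cH]2[cH]4[cH]73)[N](CC[NH:3]6)S(=O)(c1ccc(C)cc1)=O`

In the drawing C5-H6 and O1-H3 form while Ru6-H6 and N3-H3 break. The drawing shows a transfer of two hydrogens, one from ruthenium and one from nitrogen, to a carbonyl group. An arrow in the drawing shows a ligand atom that lends electrons to the metal, and arrows from neighbouring carbons stand together for one side-on hold. The neural network potential OrbMol v2 gave both energies and geometries. The ligands on Ru6 at the start include benzene and a tosylated ethylenediamine. The remaining steps of the cycle were left out. H6 sits on Ru6 and H3 on N3, and C5 with O1 is the aldehyde, on a pyridine ring that also bears a methoxy group and an ether to a brominated imidazopyridine. The two drawn molecules lie together as one complex at the start and at the end.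

The forecaster had the structures, the type of step, the method and a remark on the start, and no number. The forecaster reasoned that the benzene ring made the hydride on Ru6 more available, while the tosyl group pulled density from the amide nitrogen and left the N3-H3 proton fairly acidic. It expected the start to be a hydrogen-bonded encounter complex with O1 already held by H3, plus a contact between the rings whose attraction it judged to survive at the saddle point and largely cancel out of the barrier. It judged the aldehyde unhindered and electrophilic, though it reasoned that the alkoxy and methoxy donors on the ring made C5 a little less eager, with the pyridine nitrogen only partly offsetting this; that balance is probably mistaken, as the methoxy group is meta to the aldehyde and the para nitrogen should outweigh the ortho alkoxy donor. It expected a concerted but asynchronous outer-sphere transfer, hydride first, with H3 staying mostly on N3 at the transition state while strongly held by the developing alkoxide. It reasoned that charge separation with nothing around to help, and the cost of the starting hydrogen bond, each added to the barrier. It judged the step easy and near-thermoneutral to mildly favourable, and it placed the saddle point somewhat early to central for the hydride, with C5-H6 still well stretched and Ru6-H6 only a little past a normal metal hydride.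

Now the calculation. OrbMol v2 aims to copy ωB97M-V/def2-TZVPD; a small network trained at that level on like steps corrected the electronic energies. Electronic energies contain no zero-point energy, while a hydrogen moves in this step. The measure is gas-phase electronic energy, from the starting form. The step has to clear an 11.1 kcal/mol barrier. Just one starting conformer and arrangement of the partners was followed. End minus start is 0.7 kcal/mol, too little to call one the lower. The forecast of 9.0 kcal/mol for the barrier was 2.1 kcal/mol too low.

Turn next to the atoms in motion. In the arrangement computed, the aromatic ring on C5 faces the ring ligand of Ru6. Take H6 first. C5-H6 reads 1.18 Å at the transition state, and Ru6-H6 is 1.98 Å in the transition structure. On C5-H6 in the transition structure the forecaster gave 1.55 Å, which is 0.37 Å too long. On Ru6-H6 at the saddle the forecaster gave 1.72 Å, which is 0.26 Å too short. Then take H3. N3-H3 comes to 1.20 Å at the saddle, and O1-H3 is 1.29 Å in the transition state. The hydride still bridges metal and carbon at the saddle point, nearer to carbon, while the proton is on the move. The remaining geometry reads as follows. At the saddle point the angle Ru6-H6-C5 comes to 148°, and at the saddle point the angle N3-H3-O1 comes to 170°. O1-C5 measures 1.34 Å at the saddle, and Ru6-N3 is 2.07 Å in the transition structure. A last word on reading all this. No bond lengths are given for the start and the end, as too few were checked. A stop on the way, at an ion pair in which only the hydride has moved, is not ruled out by this method, and it would mean a second saddle point.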